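`COC(=O)O[C:2]1=[CH:4][C@H:8](c2ccccc2)[N:5]=[N:6][CH2:1]1>>COC(=O)O[C:2](/[CH:4]=[CH:8]/c1ccccc1)=[CH2:1].[N:5]#[N:6]`

`COC[C:2]1=[CH:4][C@H:8](c2ccccc2)[N:5]=[N:6][CH2:1]1>>COC[C:2](/[CH:4]=[CH:8]/c1ccccc1)=[CH2:1].[N:5]#[N:6]`

Read from left to right, both reactions drawn here are of one class: each is a retro-Diels-Alder loss of dinitrogen from a 3,6-dihydropyridazine to a diene.

The methoxycarbonyloxy member and the methoxymethyl member start from the same kind of ring: six atoms, two of them nitrogens joined by a double bond, with a carbon-carbon double bond on the opposite side. In each, the ring runs C2, C4, C8, N5, N6, C1 and back to C2. C8 carries one hydrogen and a phenyl group and is a stereocentre, and C1 is a methylene carbon. The same two bonds break in each reaction: C8-N5 and C1-N6. N6-N5 rises to a triple bond, and the two nitrogens leave as dinitrogen. C8-C4 and C2-C1 each rise to a double bond, and C4-C2 drops to a single bond. No bond forms between atoms that were apart in the reactant.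

The one group that is changed sits on C2. The methoxycarbonyloxy member has its methoxycarbonyloxy group joined there through an oxygen atom, and the methoxymethyl member has its methoxymethyl group joined there through a methylene carbon. C2 keeps all its neighbours. It stands right next to C1, a carbon that loses a bond, and C4 separates it from C8, the other such carbon. Each member gives dinitrogen and an open-chain diene: C1 is a terminal methylene on C2, which still bears the changed group, and C4 and C8 form a trans double bond with the phenyl group on C8.

No structure is optimised anew in the solvent model: the geometries are the gas-phase ones; all barriers here are electronic energies from one level, B3LYP-D3(BJ)/def2-SVP; both members' barriers are counted from the reactant at its lowest located minimum; gaps of 1.0 kcal/mol or less are left uncalled. In the gas phase one finds a barrier of 8.6 kcal/mol for the methoxycarbonyloxy member and of 6.1 kcal/mol for the methoxymethyl member; between the two lies a gap of 2.5 kcal/mol, the methoxymethyl member being the lower. For the methoxycarbonyloxy member the barrier in a conductor-like polarizable continuum model of toluene is 8.8 kcal/mol, for the methoxymethyl member it is 6.7 kcal/mol: the methoxymethyl member has the lower one, by 2.1 kcal/mol. The barriers move by +0.2 kcal/mol for the methoxycarbonyloxy member and by +0.6 kcal/mol for the methoxymethyl member between the gas phase and the conductor-like model of toluene; the gap, the methoxymethyl member's barrier less the methoxycarbonyloxy member's, goes from -2.5 kcal/mol to -2.1 kcal/mol: a move of 0.4 kcal/mol. For the 315 pairs counted in this class, which 253 reactions make up, the sizes of the moves have these medians: 1.1 kcal/mol for a barrier, 0.2 kcal/mol for a gap; for eight of ten gaps the move is 0.4 kcal/mol or less; among the 144 pairs with a called gap in the gas phase the order is the same in the conductor-like model of toluene for 127, the other way round for none and too close to call for 17; the count holds this pair too. Turning to a further pair of the class, the gap in the gas phase stands for the gap in the conductor-like model of toluene, give or take 0.4 kcal/mol in eight cases of ten; the barriers themselves move at least twice as far: 1.1 kcal/mol in the median against 0.2 kcal/mol; these numbers leave aside how near the continuum model comes to the truth. This pair's gap moves by 0.4 kcal/mol, within the 0.4 kcal/mol that eight of ten keep; the order of the two holds, with the methoxymethyl member the lower in the gas phase as in the conductor-like model of toluene.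

How often such an estimate holds was counted on some computed cases of the class; for further cases it may hold less often.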